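In `CC(=O)[C:8]#[N+:4][O-:9]` the carbon C8 bears an acetyl group and is drawn with a triple bond to N4, which carries a formal positive charge; the terminal oxygen O9 carries the formal negative charge. In `C[C:5]#[C:3]C=O` the alkyne carbon C5 bears a methyl group, and its neighbour C3 bears a formyl group. The product `CC(=O)[c:8]1[n:4][o:9][c:3](C=O)[c:5]1C` is a ring of five atoms as drawn, with the acetyl group on C8, the methyl group on C5 and the formyl group on C3. Two new bonds are needed to reach it. C8-C5 forms between the acetyl-bearing carbon and the methyl-bearing carbon. O9-C3 forms between the oxygen terminus and the formyl-bearing carbon. At the saddle point the reacting atoms form a ring of five atoms.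

How high does this saddle point lie above the two separate molecules, and how does the answer depend on the level chosen for the energy? The saddle point and the minima on both sides were optimised once, and every other level is a single point on those structures. As a convention for what comes next, the level is B3LYP-D3(BJ)/def2-SVP in the gas phase and the energies are given in electronic energy, unless something else is named; a barrier is counted from the separated molecules. With the geometry's own level, the calculation finds a barrier of 8.1 kcal/mol in electronic energy above the separated molecules at B3LYP-D3(BJ)/def2-SVP in the gas phase. What does the product side look like from the same starting point? The computed answer is a reaction energy in electronic energy between the separate, relaxed molecules of the two sides at B3LYP-D3(BJ)/def2-SVP in the gas phase that comes to -84.7 kcal/mol.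

The next level keeps the same name up to the basis set and yields a barrier of 10.6 kcal/mol in electronic energy above the separated molecules at B3LYP-D3(BJ)/def2-TZVP//B3LYP-D3(BJ)/def2-SVP in the gas phase. Set against the geometry's own level, in electronic energy in the gas phase, the change from B3LYP-D3(BJ)/def2-SVP to B3LYP-D3(BJ)/def2-TZVP//B3LYP-D3(BJ)/def2-SVP raises the barrier, counted from the separated molecules, by 2.5 kcal/mol. For the product side this single point has a reaction energy in electronic energy between the separate, relaxed molecules of the two sides at B3LYP-D3(BJ)/def2-TZVP//B3LYP-D3(BJ)/def2-SVP in the gas phase that comes to -77.4 kcal/mol. Then comes a barrier of 11.3 kcal/mol in electronic energy above the separated molecules at M06-2X/6-31G(d)//B3LYP-D3(BJ)/def2-SVP in the gas phase. Here, in electronic energy in the gas phase, the change from B3LYP-D3(BJ)/def2-SVP to M06-2X/6-31G(d)//B3LYP-D3(BJ)/def2-SVP raises the barrier, counted from the separated molecules, by 3.2 kcal/mol. The remaining single point returns a barrier of 15.2 kcal/mol in electronic energy above the separated molecules at ωB97X-D/def2-TZVP//B3LYP-D3(BJ)/def2-SVP in the gas phase. For this comparison, in electronic energy in the gas phase, the change from B3LYP-D3(BJ)/def2-SVP to ωB97X-D/def2-TZVP//B3LYP-D3(BJ)/def2-SVP raises the barrier, counted from the separated molecules, by 7.1 kcal/mol.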